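`CCC[N:8](C)C.C[CH2:3][Cl:4]`

N8 carries two methyl groups and a propyl group. C3 is a methylene carbon bonded to a methyl group and to Cl4. I write the step down as drawn: `CCC[N:8](C)C.C[CH2:3][Cl:4]>>CCC[N+:8](C)(C)[CH2:3]C.[Cl-:4]`. N8-C3 forms and C3-Cl4 breaks. A neutral pair goes in. A cation and a chloride anion come out. As drawn, from left to right, this step is a Menshutkin reaction (an amine with an alkyl halide).

I begin with the barrier, and with what a forecaster expected from the drawing alone. The forecaster reasoned that N8 would be a good and fairly open donor. The propyl chain should raise the barrier only mildly. C3 should be easy to attack from the back. Chloride should be an adequate leaving group. The forecaster concluded that the barrier would sit in the range typical for an amine with a primary alkyl chloride.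

I turn to the far end of the step. The forecaster reasoned that the new bond at N8 would roughly compensate for the bond lost at C3. It thought the driving force would be mainly the solvation of the ions. It expected a downhill step.

Those are expectations. Now I commit to a convention. Unless something else is named, an energy here is an electronic energy at ωB97M-V/def2-TZVP on geometries from B3LYP-D3(BJ)/ma-def2-SVP (with p functions on hydrogen) in a conductor-like polarizable continuum model of acetonitrile, and a barrier is counted from the separated molecules; the geometries were optimised in that medium too.

I want the bare climb to the saddle point. For it the calculation gives a barrier of 14.9 kcal/mol in electronic energy above the separated molecules at ωB97M-V/def2-TZVP//B3LYP-D3(BJ)/ma-def2-SVP (with p functions on hydrogen) in a conductor-like polarizable continuum model of acetonitrile. The blind forecast of 23.0 kcal/mol for the barrier in electronic energy above the separated molecules at ωB97M-V/def2-TZVP//B3LYP-D3(BJ)/ma-def2-SVP (with p functions on hydrogen) in a conductor-like polarizable continuum model of acetonitrile came out 8.1 kcal/mol too high.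

That is one way of quoting this saddle point. I go through the other kinds of energy in turn. Zero-point energy is the vibrational energy that every molecule keeps even at absolute zero. With that included, I reach a barrier of 15.7 kcal/mol in electronic energy with zero-point energy above the separated molecules at ωB97M-V/def2-TZVP//B3LYP-D3(BJ)/ma-def2-SVP (with p functions on hydrogen) in a conductor-like polarizable continuum model of acetonitrile. Enthalpy is the next kind. I write down a barrier of 15.9 kcal/mol in enthalpy above the separated molecules at ωB97M-V/def2-TZVP//B3LYP-D3(BJ)/ma-def2-SVP (with p functions on hydrogen) in a conductor-like polarizable continuum model of acetonitrile. Then comes free energy. Here the calculation arrives at a barrier of 26.9 kcal/mol in free energy (harmonic, 1 atm) above the separated molecules at ωB97M-V/def2-TZVP//B3LYP-D3(BJ)/ma-def2-SVP (with p functions on hydrogen) in a conductor-like polarizable continuum model of acetonitrile. The low modes are next. With their treatment changed, I have a barrier of 27.7 kcal/mol in free energy (low modes after Grimme, 1 atm) above the separated molecules at ωB97M-V/def2-TZVP//B3LYP-D3(BJ)/ma-def2-SVP (with p functions on hydrogen) in a conductor-like polarizable continuum model of acetonitrile. The standard state is the last thing I change. I note a barrier of 25.0 kcal/mol in free energy (harmonic, 1 M) above the separated molecules at ωB97M-V/def2-TZVP//B3LYP-D3(BJ)/ma-def2-SVP (with p functions on hydrogen) in a conductor-like polarizable continuum model of acetonitrile. With the low modes treated as before, that becomes a barrier of 25.8 kcal/mol in free energy (low modes after Grimme, 1 M) above the separated molecules at ωB97M-V/def2-TZVP//B3LYP-D3(BJ)/ma-def2-SVP (with p functions on hydrogen) in a conductor-like polarizable continuum model of acetonitrile.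

Next I hold the geometries fixed and change only the functional. The barrier in electronic energy above the separated molecules in a conductor-like polarizable continuum model of acetonitrile, always with the saddle point and the minima on both sides as optimised at B3LYP-D3(BJ)/ma-def2-SVP (with p functions on hydrogen), comes to 7.4 kcal/mol at B3LYP-D3(BJ)/ma-def2-SVP (with p functions on hydrogen), 15.2 kcal/mol at M06-2X/def2-TZVP, 13.7 kcal/mol at PBE0-D3(BJ)/def2-TZVP, 14.5 kcal/mol at ωB97X-D/def2-TZVP and 14.9 kcal/mol at ωB97M-V/def2-TZVP.

I leave the functional there and turn to the continuum. Going from the gas phase to a conductor-like polarizable continuum model of acetonitrile at B3LYP-D3(BJ)/ma-def2-SVP (with p functions on hydrogen), both on the geometries optimised in a conductor-like polarizable continuum model of acetonitrile, in electronic energy, lowers the barrier, counted from the separated molecules, by 8.5 kcal/mol. I try another continuum on the same geometries. Going from the gas phase to a conductor-like polarizable continuum model of dichloromethane at B3LYP-D3(BJ)/ma-def2-SVP (with p functions on hydrogen), both on the geometries optimised in a conductor-like polarizable continuum model of acetonitrile, in electronic energy, lowers the barrier, counted from the separated molecules, by 7.5 kcal/mol. I try one more. Going from the gas phase to a conductor-like polarizable continuum model of water at B3LYP-D3(BJ)/ma-def2-SVP (with p functions on hydrogen), both on the geometries optimised in a conductor-like polarizable continuum model of acetonitrile, in electronic energy, lowers the barrier, counted from the separated molecules, by 8.7 kcal/mol.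

Where does the step lead? The step delivers a reaction energy of -24.3 kcal/mol in electronic energy between the minima at the two ends of the path at ωB97M-V/def2-TZVP//B3LYP-D3(BJ)/ma-def2-SVP (with p functions on hydrogen) in a conductor-like polarizable continuum model of acetonitrile. The path ends on a reaction energy of -28.8 kcal/mol in electronic energy between the minima at the two ends of the path at B3LYP-D3(BJ)/ma-def2-SVP (with p functions on hydrogen) in a conductor-like polarizable continuum model of acetonitrile. I note a reaction energy of -19.7 kcal/mol in electronic energy between the separate, relaxed molecules of the two sides at ωB97M-V/def2-TZVP//B3LYP-D3(BJ)/ma-def2-SVP (with p functions on hydrogen) in a conductor-like polarizable continuum model of acetonitrile. The blind forecast of -7.0 kcal/mol for the reaction energy in electronic energy between the separate, relaxed molecules of the two sides at ωB97M-V/def2-TZVP//B3LYP-D3(BJ)/ma-def2-SVP (with p functions on hydrogen) in a conductor-like polarizable continuum model of acetonitrile came out 12.7 kcal/mol too high.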